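Which bonds change in this step, and what margin do I keep on a further step like it?

Start with the drawing, where the groups on and next to the reacting atoms can be read off: `C/[C:5]([CH3:1])=[C:6](\c1ccoc1)[CH:8]=[O:4]>>C[C:5](=[CH2:1])/[C:6](c1ccoc1)=[CH:8]\[OH:4]`.

The step drawn here, read from left to right, is a [1,5] sigmatropic shift of hydrogen from a methyl group, cis to the carbonyl group, to the oxygen of an enone or enal, giving a dienol.

On the left stands the enal. C5 carries two methyl groups, and C1 is the carbon of one of them, with H1 among its three hydrogens. C5 is double-bonded to C6. C6 carries a furan ring, joined through a ring carbon that is not next to the ring oxygen, and it also carries C8, the aldehyde carbon, which has one hydrogen and a double bond to O4.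

On the right stands the dienol. H1-O4 is the new bond, and C1-H1 is lost: H1 passes from C1 to O4, which is now a hydroxyl oxygen. C1 is a methylene end with two hydrogens, and C1-C5 rises to a double bond. C5-C6 drops to a single bond. C6-C8 rises to a double bond, with O4 drawn cis to C5 across it. C8-O4 drops to a single bond.

The geometries come from B3LYP-D3(BJ)/def2-SVP and stay the same at both levels; a reaction energy is the difference between the reactant and the product, each at its lowest located minimum; the comparison is of electronic energies in the gas phase.

From M06-2X/def2-TZVP to ωB97M-V/def2-TZVP this step's reaction energy goes from 5.8 kcal/mol to 7.5 kcal/mol: the reaction energy shifts by +1.7 kcal/mol.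

Over 153 counted steps of this class, the shift has a median of +1.8 kcal/mol, eight of ten from +1.5 kcal/mol to +2.0 kcal/mol; this step is among those counted and lies inside that span.

With a further step of this class in hand, the estimate of the reaction energy at ωB97M-V/def2-TZVP is the value at M06-2X/def2-TZVP plus 1.8 kcal/mol, usually to within 0.3 kcal/mol (how far that span reaches from its median); it is the shift's spread that the margin measures: how near either level comes to the true value is another matter.

This step by the rule: 5.8 kcal/mol plus 1.8 kcal/mol comes to 7.6 kcal/mol; the calculation at ωB97M-V/def2-TZVP has 7.5 kcal/mol; the difference, 0.1 kcal/mol, is inside the margin.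

How often such an estimate holds was counted on some computed cases of the class; for further cases it may hold less often.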